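The question is how high the barrier of the step `CC[N+:4](=[CH2:7])[O-:9].CC(=O)N=[C:1]=[S:2]>>CC[N:4]1[CH2:7]/[C:1](=N\C(C)=O)[S:2][O:9]1` is, given that one saddle point can be quoted as several different numbers.

On the left, N4 carries an ethyl group, the methylene carbon C7 through a double bond, and O9; N4 bears a formal positive charge and O9 a formal negative charge. In the other reactant, C1 stands between S2 and a nitrogen, joined to each by a double bond, and that nitrogen bears an acetyl group. The drawn product joins C7 to C1 and O9 to S2, and C7-C1 and O9-S2 are the two bonds that form. C7-N4 drops to a single bond, and C1-S2 drops to a single bond. The product holds a five-membered ring.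

The step drawn here, read from left to right, is a 1,3-dipolar cycloaddition of a nitrone to an isothiocyanate. This way round at the carbon-sulfur double bond is one of several ways in which these two partners could add: at either double bond of the isothiocyanate group, and either way round at each; calculation alone does not settle which way such partners take in an experiment.

How high does the saddle point stand above the separated molecules? What becomes of that height as the kind of energy changes? How far does it move with the level of theory and with the medium?

Energies are given in electronic energy at ωB97M-V/def2-TZVP//B3LYP-D3(BJ)/def2-SVP in the gas phase and a barrier is counted from the separated molecules, unless something else is named. The starting value is a barrier of 15.7 kcal/mol in electronic energy above the separated molecules at ωB97M-V/def2-TZVP//B3LYP-D3(BJ)/def2-SVP in the gas phase.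

Now the kind of energy. Zero-point energy is the vibrational energy that a molecule retains even in its lowest vibrational state. With this term included, the step shows a barrier of 17.3 kcal/mol in electronic energy with zero-point energy above the separated molecules at ωB97M-V/def2-TZVP//B3LYP-D3(BJ)/def2-SVP in the gas phase. Enthalpy gives a barrier of 16.7 kcal/mol in enthalpy above the separated molecules at ωB97M-V/def2-TZVP//B3LYP-D3(BJ)/def2-SVP in the gas phase. Free energy brings a barrier of 30.2 kcal/mol in free energy (harmonic, 1 atm) above the separated molecules at ωB97M-V/def2-TZVP//B3LYP-D3(BJ)/def2-SVP in the gas phase. The treatment of low modes comes next, with a barrier of 30.8 kcal/mol in free energy (low modes after Grimme, 1 atm) above the separated molecules at ωB97M-V/def2-TZVP//B3LYP-D3(BJ)/def2-SVP in the gas phase.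

The standard state closes this series, and the calculation arrives at a barrier of 28.3 kcal/mol in free energy (harmonic, 1 M) above the separated molecules at ωB97M-V/def2-TZVP//B3LYP-D3(BJ)/def2-SVP in the gas phase. Its companion is a barrier of 28.9 kcal/mol in free energy (low modes after Grimme, 1 M) above the separated molecules at ωB97M-V/def2-TZVP//B3LYP-D3(BJ)/def2-SVP in the gas phase.

What does the level of theory do to the electronic barrier? Side by side, keeping the structures of the saddle point and of the minima on both sides as B3LYP-D3(BJ)/def2-SVP gave them, the barrier in electronic energy above the separated molecules in the gas phase is 7.8 kcal/mol at B3LYP-D3(BJ)/def2-SVP, 15.1 kcal/mol at B3LYP/6-31G(d), 13.6 kcal/mol at B3LYP-D3(BJ)/def2-TZVP, 9.7 kcal/mol at M06-2X/6-31G(d) and 15.7 kcal/mol at ωB97M-V/def2-TZVP.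

Last comes the medium, and here at B3LYP-D3(BJ)/def2-SVP, in electronic energy, a conductor-like polarizable continuum model of acetonitrile in place of the gas phase raises the barrier, counted from the separated molecules, by 1.5 kcal/mol. For the other solvent, at B3LYP-D3(BJ)/def2-SVP, in electronic energy, a conductor-like polarizable continuum model of toluene in place of the gas phase moves the barrier, counted from the separated molecules, by 0.8 kcal/mol: the two values count as about the same.

Where does the step lead? The step has a reaction energy that comes to 1.5 kcal/mol in electronic energy between the minima at the two ends of the path at ωB97M-V/def2-TZVP//B3LYP-D3(BJ)/def2-SVP in the gas phase. It also shows a reaction energy that comes to 8.7 kcal/mol in electronic energy between the minima at the two ends of the path at B3LYP-D3(BJ)/def2-SVP in the gas phase.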